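`C=CC[N+:6](=[CH2:8])[O-:5].C[C:1](C(F)(F)F)=[CH2:9]`

Student: How high is the barrier when these two molecules close to the five-membered ring, and what does the saddle point look like?

Tutor: Let me start where a forecaster started who had only the drawings. The forecaster thought of a ring closure in which the two new bonds would be made unequally. The forecaster reasoned that C9 is an open, terminal carbon and that C8 should take it up readily, so it expected C8-C9 to be clearly the more developed contact at the saddle point. The forecaster argued that C1 carries both a methyl group and a trifluoromethyl group, so the bond from O5 to C1 should stay the longer of the two. It reasoned that the trifluoromethyl group would tolerate developing positive character at C1 poorly, and that the bond should for this reason remain long yet coupled to the other one. For the height of the barrier the forecaster thought of the freedom that two molecules would give up on meeting. It reasoned that the doubly substituted alkene and its trifluoromethyl group should add to the cost, and that the unsubstituted carbon C8 could offset this only in part. With one bond pictured as well on its way and the other as still incomplete, the forecaster concluded that the transition state should be central.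

Now the drawings themselves, which anyone can read. The whole change is `C=CC[N+:6](=[CH2:8])[O-:5].C[C:1](C(F)(F)F)=[CH2:9]>>C=CC[N:6]1[CH2:8][CH2:9][C@:1](C)(C(F)(F)F)[O:5]1`. To fix the names, partner A is `C=CC[N+:6](=[CH2:8])[O-:5]`, which bears O5, N6 and C8, and partner B is `[CH2:9]=[C:1](C)C(F)(F)F`, which bears C1 and C9. C8-C9 forms and O5-C1 forms, and the product `C=CC[N:6]1[CH2:8][CH2:9][C@:1](C)(C(F)(F)F)[O:5]1` holds a ring of five atoms made of O5, N6, C8, C9 and C1. The methyl group and the trifluoromethyl group both end up on C1, the ring carbon bonded to O5. The allyl group stays on N6 and takes no part.

On to the geometry that the calculation finds. The reacting atoms form a ring of five atoms at the saddle point, in the exo arrangement, and the path runs in one stage. Endo and exo go by the alkene's methyl group here, and not by its trifluoromethyl group. The optimised saddle point has C8-C9 at 2.15 Å at the transition state. On this distance, the forecast of 2.15 Å for C8-C9 came out exactly right, which counts as a hit. The other new contact stands as O5-C1 at 2.17 Å. The forecast of 2.40 Å for O5-C1 came out 0.23 Å too long. For scale, the finished ring shows C8-C9 at 1.54 Å at the product end of the path and O5-C1 at 1.44 Å.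

You asked about the height. A word on conventions comes in here: energies are given in free energy (low modes after Grimme, 1 M) at ωB97M-V/def2-TZVP//B3LYP-D3(BJ)/def2-SVP in the gas phase, unless something else is named, and a barrier is counted from the separated molecules. The climb comes out as a 22.1 kcal/mol barrier in free energy (low modes after Grimme, 1 M) above the separated molecules at ωB97M-V/def2-TZVP//B3LYP-D3(BJ)/def2-SVP in the gas phase. As to that height, the blind forecast of 24.5 kcal/mol for the barrier in free energy (low modes after Grimme, 1 M) above the separated molecules at ωB97M-V/def2-TZVP//B3LYP-D3(BJ)/def2-SVP in the gas phase came out 2.4 kcal/mol too high. Beyond the saddle point the ring closure ends with a -21.4 kcal/mol reaction energy in free energy (low modes after Grimme, 1 M) between the separate, relaxed molecules of the two sides at ωB97M-V/def2-TZVP//B3LYP-D3(BJ)/def2-SVP in the gas phase.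

What remains is how far the bonding has come at the top. One definition is needed: by bond order is meant the Wiberg bond order in the IAO basis, by charge the IAO charge, at B3LYP-D3(BJ)/def2-SVP. For the carbon-carbon contact, C8-C9 stands at 41% of its change in bond order at the transition state. For the carbon-oxygen contact, O5-C1 stands at 31% of its change in bond order. On average the two forming bonds stand at 36% of their change in bond order. Where the saddle point lies along the path is the remaining item: the blind forecast that the transition state would be central does not hold: the transition state is early.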